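You have two small molecules in front of you, each with a methyl group on its reacting carbon and oxygen bonded to that same carbon: `C[CH:9](O)[OH:2].C[CH:8]=[O:4]>>C[C:9](O)=[O:2].C[CH2:8][OH:4]`. This step is classed by the bonds that change in it: a carbon-hydrogen bond forms, a hydrogen-oxygen bond forms, a carbon-hydrogen bond breaks, a hydrogen-oxygen bond breaks, a carbon-oxygen single bond becomes a double bond and a carbon-oxygen double bond becomes a single bond; the other members are steps that start from two molecules, taken from a public data set and computed anew, that share this pattern. For the class it counts which bonds change and which of them share an atom, nothing else in the molecules; no member has more than 9 non-hydrogen atoms.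

What exactly are you looking at? The molecule on the left is the hydrate of acetaldehyde: its carbon C9 carries a methyl group, two hydroxyl groups and the hydrogen H9, and one of those hydroxyl groups is O2 with its hydrogen H2. The partner is acetaldehyde itself: C8 carries a methyl group and one hydrogen, and it is double-bonded to O4.

Which hydrogen goes where? H9 passes from carbon to carbon: C9-H9 breaks and C8-H9 forms. H2 passes from oxygen to oxygen: O2-H2 breaks and H2-O4 forms. In the same step C9-O2 rises to a double bond and C8-O4 drops to a single bond. At the saddle point the reacting atoms form a ring of six atoms.

And what comes out? Acetic acid, with O2 as the new carbonyl oxygen on C9, and ethanol, with C8 now bearing the former H9 and the new hydroxyl group.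

On geometries from B3LYP-D3(BJ)/def2-SVP throughout: electronic energies in the gas phase, with barriers from the separated molecules. From B3LYP-D3(BJ)/def2-SVP to ωB97M-V/def2-TZVP this step's barrier goes from 14.9 kcal/mol to 23.9 kcal/mol: by +9.0 kcal/mol. For that change the class's median is +9.1 kcal/mol over 30 steps computed alike; eight of ten lie between +8.1 kcal/mol and +10.1 kcal/mol; this step lies inside that span. What carries over to a next step computed alike is the barrier at B3LYP-D3(BJ)/def2-SVP plus the class's median, with an allowance of 1.0 kcal/mol, as an estimate of the barrier at ωB97M-V/def2-TZVP: eight of ten or more of the counted steps lay inside. Left as it stands, this step's 14.9 kcal/mol at B3LYP-D3(BJ)/def2-SVP lies 9.0 kcal/mol from its barrier at ωB97M-V/def2-TZVP; with the median added the sum reads 24.0 kcal/mol and misses by 0.1 kcal/mol: within the allowance. This step belongs to the 30 steps counted.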